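Which bonds are new and which are gone when the ketene and the cyclopropene of this step combine? In `C[C:2](F)=[C:1]=O.C1[CH:8]=[CH:7]1>>C[C@@:2]1(F)[C:1](=O)[C@H:8]2C[C@@H:7]12`, C2 of the ketene `C[C:2](F)=[C:1]=O` carries a methyl group and a fluorine atom, and its neighbour C1 carries the oxygen as a carbonyl group. C7 and C8 of the cyclopropene `[CH:7]1=[CH:8]C1` each carry one hydrogen, and a methylene group is bonded to both. As drawn, from left to right, this step is a [2+2] cycloaddition of a ketene with an alkene to a cyclobutanone. The product `C[C@@:2]1(F)[C:1](=O)[C@H:8]2C[C@H:7]21` is a bicyclic ketone in which a four-membered ring and a three-membered ring share one bond. C2-C7 and C1-C8 are the new bonds. C2-C1 drops to a single bond. C8-C7 drops to a single bond. C2 now bears the methyl group, the fluorine atom, C1 and C7. As drawn, C2, C7 and C8 are stereocentres of the product. Electronic energies in the gas phase are used throughout; a reaction energy is the difference between the separate, relaxed molecules of the two sides; the geometries come from B3LYP-D3(BJ)/def2-SVP and stay the same at both levels. This step's reaction energy reads -67.2 kcal/mol at B3LYP-D3(BJ)/def2-SVP and -61.9 kcal/mol at B3LYP-D3(BJ)/def2-TZVP: a shift of +5.3 kcal/mol. Among the 85 steps counted for this class, the shift has its median at +6.3 kcal/mol; +5.6 kcal/mol to +7.1 kcal/mol holds eight of ten; this step, one of those counted, lies under that span. As to a further step of the class, its reaction energy at B3LYP-D3(BJ)/def2-SVP plus 6.3 kcal/mol stands for the one at B3LYP-D3(BJ)/def2-TZVP, give or take 0.8 kcal/mol, that span's farthest reach from its median; it is the shift's spread that the margin measures: how near either level comes to the true value is another matter. This step by the rule: -67.2 kcal/mol plus 6.3 kcal/mol comes to -60.9 kcal/mol; the value computed at B3LYP-D3(BJ)/def2-TZVP is -61.9 kcal/mol; the two values lie 1.0 kcal/mol apart, outside the margin. This step's reaction energy is better taken from ωB97M-V/def2-TZVP, which on the same geometries gives -69.0 kcal/mol.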